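Let us put the step on the board: `N1(C(CC2(CCCC2)CC1=O)=O)C[CH2:1][C@H:7](CN1CCN(CC1)c1n[s+]([O-])c2c1cccc2)[O:6][C:2](C)=[O:3]>>[C:2]([OH:3])(C)=[O:6].C1CN(CCN1c1c2ccccc2[s+](n1)[O-])C/[CH:7]=[CH:1]\CN1C(CC2(CCCC2)CC1=O)=O`. C7 carries the acetate oxygen O6, and it also carries a methylene group bonded to a nitrogen of the piperazine ring. Its neighbour C1 carries H1 and a methylene group bonded to the imide nitrogen. That imide ring is six-membered and shares its spiro carbon with a cyclopentane ring. The acetyl carbon C2 holds O6, the carbonyl oxygen O3 and a methyl group. In the reactant, O3 and H1 are unbonded atoms of two different groups in one molecule.

This is a loss of acetic acid from an acetate. Comparing the two sides of the drawing, O3-H1 forms, while O6-C7 and C1-H1 break. C2-O3 falls to a single bond, C2-O6 rises to a double bond, and C7-C1 becomes double. The products are two molecules: acetic acid, and an alkene with C1 and C7 as its double-bond carbons.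

Now for the geometry. The reactant has an O6-C7 distance of 1.46 Å at the start of the path and a C1-H1 distance of 1.09 Å at the reactant end. The acetic acid on the product side has O3-H1 at 0.98 Å at the product end of the path. How long are the three bonds at the transition state? The optimised structure has 1.39 Å for O3-H1 and 2.11 Å for O6-C7 and 1.27 Å for C1-H1 in the transition state.

We want a second view of that same picture. GFN2-xTB gave the bond orders, of Wiberg's kind. How far has each bond changed at H1, at C7 and within the acetate unit? Around H1 we find C1-H1 with a bond order of 0.51 in the transition state and O3-H1 with a bond order of 0.29. Around C7 we have O6-C7 with a bond order of 0.26 and C7-C1 with a bond order of 1.36. Within the acetate unit stand C2-O3 with a bond order of 1.42 and C2-O6 with a bond order of 1.49.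

That leaves the energies: how large is the barrier, and what is the reaction energy? The neural network potential OrbMol v2 yielded both geometries and energies. The potential approximates ωB97M-V in def2-TZVPD. A small network taught on like steps at the potential's target DFT level corrected the electronic energies. The zero is the reactant-side minimum, in gas-phase free energy (1 atm, 298 K, low modes treated after Grimme). The calculation returns a barrier that comes to 39.5 kcal/mol. For the step as a whole, the computed figure is a 3.5 kcal/mol reaction energy, between the two end minima, where the products stay together as one complex. The barrier rests on a single starting conformer. The correction enters the electronic energy only, and the thermal terms are the potential's own.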